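What happens in this step, and how high is its barrier: `[CH2:1]=[NH+:5][CH2-:4].c1ccc(C[C:3]#[CH:9])nc1>>c1ccc(C[C:3]2=[CH:9][CH2:1][NH:5][CH2:4]2)nc1`?

Let us start with what the drawing tells us. Partner A is `[CH2:1]=[NH+:5][CH2-:4]`, which bears C1, C4 and N5, and partner B is `[CH:9]#[C:3]Cc1ccccn1`, which bears C3 and C9. In partner A, N5 carries a hydrogen and the formal positive charge, and it stands between two methylene ends: C1, joined to it by a double bond, and C4, joined to it by a single bond and bearing the formal negative charge. In partner B, C9 is the end of the triple bond and bears one hydrogen, while C3 bears a methylene group that links it to a pyridine ring, at the ring carbon next to the ring nitrogen.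

The step drawn here, read from left to right, is a 1,3-dipolar cycloaddition of an azomethine ylide to an alkyne.

For everything below, by bond order is meant the Wiberg bond order in the IAO basis, by charge the IAO charge, at B3LYP-D3(BJ)/def2-SVP.

Now the bonds. C1-C9 forms and C4-C3 forms, which closes a ring of five atoms: C1, C9, C3, C4 and N5. C1-N5 drops to a single bond, and C9-C3 drops to a double bond.

Before any numbers, consider what a forecaster reasoned from the structures alone. The forecaster reasoned that the parent ylide had a small gap between its frontier orbitals and would be highly reactive. The forecaster judged that the alkyne had no electron-withdrawing group to help. It expected a low barrier for this unactivated alkyne. The forecaster reasoned that partner A was symmetric and that any difference between the new bonds rested on the alkyne. It judged that the terminal carbon C9 had the larger frontier coefficient. C1-C9 should therefore be shorter and further along than C4-C3 at the transition state.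

Now to the transition state itself. The optimised saddle point has a single imaginary frequency of 280i cm-1. Across the forming bonds it has 2.50 Å for C1-C9 and 2.51 Å for C4-C3 at the transition state. The other end of the path has C1-C9 at 1.51 Å at the product end of the path and C4-C3 at 1.52 Å. The blind forecast of 2.20 Å for C1-C9 at the transition state came out 0.30 Å too short. The forecast of 2.36 Å for C4-C3 came out 0.15 Å too short, which counts as a hit.

How far have the new bonds come? The structure carries a bond order of 0.21 for C1-C9 and a bond order of 0.20 for C4-C3. The two forming bonds have made 19% of their change in bond order on average, and this is an early transition state. The blind forecast that C1-C9 would be further along than C4-C3 at the transition state does not hold: at the transition state, C1-C9 and C4-C3 are about equally far along. Following the whole path, along the path C1-C9 and C4-C3 change together, and the path runs in one stage.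

Which partner gives electrons on the way up? Partner A has given up 0.12 e of charge at the transition state, and partner B has taken up 0.12 e of charge at the transition state. The frontier orbitals come next: the gap from the HOMO of partner A to the LUMO of partner B at B3LYP-D3(BJ)/def2-SVP, 3.4 eV, is smaller than the gap from the HOMO of partner B to the LUMO of partner A at B3LYP-D3(BJ)/def2-SVP, 7.1 eV.

That leaves the energies. The setting, unless another is named: electronic energy, ωB97M-V/def2-TZVP//B3LYP-D3(BJ)/def2-SVP, the gas phase, with a barrier measured from the separated molecules. On that footing the step has a 1.6 kcal/mol barrier at ωB97M-V/def2-TZVP//B3LYP-D3(BJ)/def2-SVP in the gas phase, in electronic energy, above the separated molecules. The calculation also gives a 4.6 kcal/mol barrier at ωB97M-V/def2-TZVP//B3LYP-D3(BJ)/def2-SVP in the gas phase, in electronic energy, above the complex of the two partners. The blind forecast of 10.0 kcal/mol for the barrier in electronic energy above the separated molecules at ωB97M-V/def2-TZVP//B3LYP-D3(BJ)/def2-SVP in the gas phase came out 8.4 kcal/mol too high.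

What does it cost to bend each partner into shape? In the computed structures, the electronic distortion energy of partner B at B3LYP-D3(BJ)/def2-SVP in the gas phase, 6.1 kcal/mol, is larger than that of partner A, 4.5 kcal/mol. Set against that cost is an electronic interaction energy of -10.7 kcal/mol between the two distorted partners at the transition state at B3LYP-D3(BJ)/def2-SVP in the gas phase.

Where does the step end? The closed ring lies at a reaction energy of -87.0 kcal/mol at ωB97M-V/def2-TZVP//B3LYP-D3(BJ)/def2-SVP in the gas phase, in electronic energy, between the separate, relaxed molecules of the two sides.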